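`C[Si](C)(C)[C:7](=[CH2:11])/[CH:8]=[CH:3]\[CH:1]=[CH:10]/[CH3:2]>>C[Si](C)(C)/[C:7]([CH3:11])=[CH:8]/[CH:3]=[CH:1]\[CH:10]=[CH2:2]`

`F[C:7](=[CH2:11])/[CH:8]=[CH:3]\[CH:1]=[CH:10]/[CH3:2]>>F/[C:7]([CH3:11])=[CH:8]/[CH:3]=[CH:1]\[CH:10]=[CH2:2]`

Each of the two reactions drawn here, read from left to right, is a [1,7]-sigmatropic hydrogen shift.

Same in the trimethylsilyl member and the fluoro member: an open chain of seven carbons, running C2, C10, C1, C3, C8, C7, C11, with double bonds at C10-C1, C3-C8 and C7-C11. C2 is a methyl end that carries H2, and C11 is a methylene end. The bond changes are the same too, written once here: H2-C2 breaks and H2-C11 forms. Along the chain, C10-C1, C3-C8 and C7-C11 each drop to a single bond, while C2-C10, C1-C3 and C8-C7 each rise to a double bond. The one thing that differs is the group on C7: a trimethylsilyl group in the trimethylsilyl member, a fluoro group in the fluoro member. Where that puts it: H2 is bonded to C7 at neither end, and the group's bond to C7 is drawn on both sides. C7 stands right next to C11, the carbon that receives H2, and C2, the carbon that gives it up, lies at the opposite end of the chain. Each product is again an open triene, now with C2 as the methylene end and C11 as a methyl end carrying the former H2, the group remaining on C7.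

No lower barrier is named where the two lie within 1.0 kcal/mol; no structure is optimised anew in the solvent model: the geometries are the gas-phase ones; either member's barrier starts from the reactant at its lowest located minimum; all barriers here are electronic energies from one level, B3LYP-D3(BJ)/def2-SVP.

In the gas phase the barrier is 19.5 kcal/mol for the trimethylsilyl member and 21.9 kcal/mol for the fluoro member, a gap of 2.4 kcal/mol with the trimethylsilyl member as the lower.

The trimethylsilyl member comes to a barrier of 19.6 kcal/mol in a conductor-like polarizable continuum model of toluene, the fluoro member to one of 22.2 kcal/mol; the gap is 2.6 kcal/mol, and the lower barrier is the trimethylsilyl member's.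

Going from the gas phase to the conductor-like model of toluene, the barrier of the trimethylsilyl member moves by +0.1 kcal/mol, that of the fluoro member by +0.3 kcal/mol; taken as the fluoro member's barrier less the trimethylsilyl member's, the gap is +2.4 kcal/mol in the gas phase and +2.6 kcal/mol in the conductor-like model of toluene, a move of 0.2 kcal/mol.

Over 164 counted pairs, made of 66 reactions of this class, a single barrier moves by a median of 0.3 kcal/mol, the gap of a pair by a median of 0.1 kcal/mol, signs left aside; eight of ten gaps keep within 0.3 kcal/mol; where the gap is called in the gas phase, in 102 pairs, the order holds in the conductor-like model of toluene in 98, turns in none and is too close to call in 4; the count holds this pair too.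

With a further pair of the class in view, the gap in the gas phase carries over to the conductor-like model of toluene as it is, within 0.3 kcal/mol in eight cases of ten; a single barrier is another matter: its median move, 0.3 kcal/mol, is at least twice the gap's, 0.1 kcal/mol; none of these numbers says how accurate the continuum model is.

The gap of this pair moves by 0.2 kcal/mol, which lies within the 0.3 kcal/mol of eight in ten; the order of the two holds, with the trimethylsilyl member the lower in the gas phase as in the conductor-like model of toluene.

How often such an estimate holds was counted on some computed cases of the class; for further cases it may hold less often.

On the same geometries the more reliable ωB97M-V/def2-TZVP gives gas-phase barriers of 26.8 kcal/mol for the trimethylsilyl member and 27.0 kcal/mol for the fluoro member. By those values the two barriers are too close to rank. In toluene, by the same solvent shifts as above, they become 26.9 kcal/mol for the trimethylsilyl member and 27.3 kcal/mol for the fluoro member, so there the two barriers are too close to rank.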